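The first thing the forecaster thought of on seeing the structures was the five-membered ring with its two neighbouring carbonyl groups. The step as drawn is `c1ccc([C:2]2=[C:7](c3ccncc3)[C:5](=[O:1])[C:3](=[O:10])[O:8]2)cc1>>[O+:10]#[C-:3].c1ccc([C:2](=[O:8])[C:7](c2ccncc2)=[C:5]=[O:1])cc1`. As drawn, from left to right, this step is a loss of carbon monoxide from a furan-2,3-dione to an alpha-oxoketene.

Read the drawing atom by atom. The ring holds O8, C2, C7, C5 and C3. C2 bears the phenyl ring, C7 bears the pyridine ring, and these two carbons share the double bond of the ring. C5 carries O1 and C3 carries O10. C3 sits between the ring oxygen O8 and the carbonyl carbon C5, and two bonds break to set it free: O8-C3 and C3-C5. C3 leaves with O10 as carbon monoxide. In the open chain that remains, O8-C2 rises to a double bond, C7-C2 drops to a single bond and C5-C7 rises to a double bond, which gives a phenyl ketone at C2 and a ketene at C5.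

The forecaster reasoned that C3-C5 would be the weakest link in the ring, a bond between two electron-poor carbons whose cleavage would unmask a stabilised ketene. It expected that bond to be stretched a long way at the transition state. The forecaster thought that O8-C3 would lag, since the lone pair on O8 should keep donating into C3 as carbon monoxide developed. It reasoned that O8 would let go only once C2 was taking on carbonyl character. On the height of the climb, the forecaster reasoned that the triple bond of the departing carbon monoxide and the gain in free energy from losing it would ease the barrier relative to a purely enthalpic picture. The forecaster judged that the transition state would be late, with the ring largely opened and the ketene geometry still forming.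

Now to the calculation, and to the energy of the step. Unless something else is named, an energy here is a free energy (harmonic, 1 atm) at PBE0-D3(BJ)/def2-SVP on geometries from B3LYP-D3(BJ)/def2-SVP in the gas phase, and a barrier is counted from the minimum at the reactant end of the path. For this ring opening the calculation arrives at a barrier in free energy (harmonic, 1 atm) above the minimum at the reactant end of the path at PBE0-D3(BJ)/def2-SVP//B3LYP-D3(BJ)/def2-SVP in the gas phase that comes to 35.6 kcal/mol. The blind forecast of 31.0 kcal/mol for the barrier in free energy (harmonic, 1 atm) above the minimum at the reactant end of the path at PBE0-D3(BJ)/def2-SVP//B3LYP-D3(BJ)/def2-SVP in the gas phase was 4.6 kcal/mol too low. The whole step closes with a 22.5 kcal/mol reaction energy in free energy (harmonic, 1 atm) between the minima at the two ends of the path at PBE0-D3(BJ)/def2-SVP//B3LYP-D3(BJ)/def2-SVP in the gas phase.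

Next come the two bonds to C3, taken one at a time. The ring carries O8-C3 at 1.38 Å at the reactant end of the path. The optimised saddle point has O8-C3 at 2.13 Å at the transition state. The forecast of 1.72 Å for O8-C3 was 0.41 Å too short. The bond from C3 to the other carbonyl carbon appears in the ring as C3-C5 at 1.55 Å at the reactant end of the path, and the same saddle point has C3-C5 at 2.13 Å at the transition state. For this second bond, the forecast of 2.10 Å for C3-C5 was 0.03 Å too short, which counts as a hit.

How far has the molecule come at the top of the climb? Charges are IAO charges and bond orders are Wiberg bond orders in the IAO basis, at B3LYP-D3(BJ)/def2-SVP. The path has a single stage. The two bonds on their way out stand at a bond order of 0.21 for O8-C3 at the transition state and a bond order of 0.32 for C3-C5. In the ring bonds that stay, the saddle point shows a bond order of 1.61 for O8-C2, a bond order of 1.42 for C5-C7 and a bond order of 1.13 for C7-C2. O8-C3 has made 80% of its change in bond order, and C3-C5 has made 64% of its change in bond order. O8-C3 is further along than C3-C5 at the transition state. The forecaster's guess that O8-C3 would lag does not hold. On average the two breaking bonds stand at 72% of their change in bond order at the transition state. The blind forecast that the transition state would be late holds: the transition state is late. For steps of this kind the more reliable ωB97M-V/def2-TZVP puts the barrier about 7 kcal/mol lower than PBE0-D3(BJ)/def2-SVP does. For steps of this kind ωB97M-V/def2-TZVP puts the reaction energy about 15 kcal/mol lower than PBE0-D3(BJ)/def2-SVP does, which would make it about +8 kcal/mol in free energy for this step.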